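`CC(=O)OC[C:2]1([C:5](=O)[N:6]=[N+:1]=[N-:8])CC1`

C2 is a carbon of a cyclopropane ring, and it carries both an acetoxymethyl arm and the acyl azide group built on C5, as drawn in `CC(=O)OC[C:2]1([C:5](=O)[N:6]=[N+:1]=[N-:8])CC1>>CC(=O)OC[C:2]1([N:6]=[C:5]=O)CC1.[N:1]#[N:8]`. As drawn, from left to right, this step is a Curtius rearrangement.

The arm reaches C2 through a methylene carbon, whose oxygen bears the acetyl group. The other two atoms of the three-membered ring are methylene carbons. On the left stands one molecule, the acyl azide: C5 is a carbonyl carbon joined to C2 and to N6, and the chain N6, N1, N8 has a formal positive charge on N1 and a formal negative charge on N8. On the right stand two molecules. One is an isocyanate, in which the chain runs from C2 through N6 to C5, and C5 ends in its oxygen. The other is dinitrogen, made up of N1 and N8. The new bond is C2-N6. The C2-C5 bond breaks, and the N6-N1 bond breaks as well. C5-N6, drawn single on the left, rises to a double bond on the right. N1-N8, drawn double on the left, is drawn triple on the right.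

Reaction energies are differences between the separate, relaxed molecules of the two sides; the two levels differ in how the energy is computed, not in the structures: the geometries are those of B3LYP-D3(BJ)/def2-SVP; the energies are electronic, in the gas phase. This step's reaction energy reads -42.5 kcal/mol at B3LYP-D3(BJ)/def2-SVP and -47.2 kcal/mol at B3LYP-D3(BJ)/def2-TZVP; the shift is -4.7 kcal/mol. In this class, with 224 steps counted, the same change of level shifts the reaction energy by -4.8 kcal/mol in the median, by -5.4 kcal/mol to -4.5 kcal/mol in eight of ten; among those counted, this step lies inside that span. Given a further step of the class, take 4.8 kcal/mol off its reaction energy at B3LYP-D3(BJ)/def2-SVP to estimate the one at B3LYP-D3(BJ)/def2-TZVP, usually to within 0.6 kcal/mol (how far that span reaches from its median); the margin is on the shift between the two levels alone, not on how accurate either level is. Worked on this step, -42.5 kcal/mol less 4.8 kcal/mol makes -47.3 kcal/mol, against -47.2 kcal/mol at B3LYP-D3(BJ)/def2-TZVP; the difference, 0.1 kcal/mol, is inside the margin.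

How often such an estimate holds was counted on some computed cases of the class; for further cases it may hold less often.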